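`O=C(C1CC[C:1](=[O+:8][O-:7])CC1)C(F)(F)F`

The bond I have to make is C1-O7, in this step: `O=C(C1CC[C:1](=[O+:8][O-:7])CC1)C(F)(F)F>>O=C(C1CC[C:1]2(CC1)[O:8][O:7]2)C(F)(F)F`. As drawn, no bond breaks. C1-O8 drops to a single bond. On the left, C1 is a ring carbon joined by a double bond to O8, which carries the plus charge, and O8 holds O7, which carries the minus charge. On the right the charges are gone, and C1, O7 and O8 form a three-membered ring, spiro on the six-membered carbon ring. The carbon across that ring still bears the ketone with its trifluoromethyl group.

As drawn, from left to right, this step is a closure of a carbonyl oxide to a dioxirane.

I fix the structures now. The saddle point and the minima on both sides were optimised at B3LYP-D3(BJ)/def2-SVP. Every other level is a single point on those same structures. How high is the barrier at the geometry's own level? What does each other level give? What becomes of the reaction energy? How far does each barrier stand from the first value?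

Unless something else is named, an energy here is an electronic energy at B3LYP-D3(BJ)/def2-SVP in the gas phase and a barrier is counted from the reactant at its lowest located minimum. The calculation finds a 24.4 kcal/mol barrier in electronic energy above the reactant at its lowest located minimum at B3LYP-D3(BJ)/def2-SVP in the gas phase. I turn to the next level and write down a 24.3 kcal/mol barrier in electronic energy above the reactant at its lowest located minimum at M06-2X/6-311+G(d,p)//B3LYP-D3(BJ)/def2-SVP in the gas phase. Then comes a pair of levels that share a functional and differ in basis set. The first of the pair brings a 25.9 kcal/mol barrier in electronic energy above the reactant at its lowest located minimum at PBE0-D3(BJ)/def2-SVP//B3LYP-D3(BJ)/def2-SVP in the gas phase. The second brings a 24.7 kcal/mol barrier in electronic energy above the reactant at its lowest located minimum at PBE0-D3(BJ)/def2-TZVP//B3LYP-D3(BJ)/def2-SVP in the gas phase. The remaining level gives a 25.4 kcal/mol barrier in electronic energy above the reactant at its lowest located minimum at ωB97X-D/def2-SVP//B3LYP-D3(BJ)/def2-SVP in the gas phase.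

Now the product side, with the three-membered ring closed. I start from a reaction energy that comes to -22.2 kcal/mol in electronic energy between the reactant and the product, each at its lowest located minimum at B3LYP-D3(BJ)/def2-SVP in the gas phase. The next level has a reaction energy that comes to -27.8 kcal/mol in electronic energy between the reactant and the product, each at its lowest located minimum at M06-2X/6-311+G(d,p)//B3LYP-D3(BJ)/def2-SVP in the gas phase. The pair has a reaction energy that comes to -25.2 kcal/mol in electronic energy between the reactant and the product, each at its lowest located minimum at PBE0-D3(BJ)/def2-SVP//B3LYP-D3(BJ)/def2-SVP in the gas phase, and then a reaction energy that comes to -23.4 kcal/mol in electronic energy between the reactant and the product, each at its lowest located minimum at PBE0-D3(BJ)/def2-TZVP//B3LYP-D3(BJ)/def2-SVP in the gas phase. The remaining level has a reaction energy that comes to -26.5 kcal/mol in electronic energy between the reactant and the product, each at its lowest located minimum at ωB97X-D/def2-SVP//B3LYP-D3(BJ)/def2-SVP in the gas phase.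

Back to the barrier, each level set against the geometry's own, in the same order. In electronic energy in the gas phase, the change from B3LYP-D3(BJ)/def2-SVP to M06-2X/6-311+G(d,p)//B3LYP-D3(BJ)/def2-SVP moves the barrier, counted from the reactant at its lowest located minimum, by 0.1 kcal/mol: the two values count as about the same. For the first of the pair, in electronic energy in the gas phase, the change from B3LYP-D3(BJ)/def2-SVP to PBE0-D3(BJ)/def2-SVP//B3LYP-D3(BJ)/def2-SVP raises the barrier, counted from the reactant at its lowest located minimum, by 1.5 kcal/mol. For the second, in electronic energy in the gas phase, the change from B3LYP-D3(BJ)/def2-SVP to PBE0-D3(BJ)/def2-TZVP//B3LYP-D3(BJ)/def2-SVP moves the barrier, counted from the reactant at its lowest located minimum, by 0.3 kcal/mol: the two values count as about the same. That leaves one level: in electronic energy in the gas phase, the change from B3LYP-D3(BJ)/def2-SVP to ωB97X-D/def2-SVP//B3LYP-D3(BJ)/def2-SVP moves the barrier, counted from the reactant at its lowest located minimum, by 1.0 kcal/mol: the two values count as about the same.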